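The forecaster had the two drawn structures, the list of bonds that change, the method and the question asked. It had no geometry and no energy. The starting materials are `[CH2-:9]/[N+:6](C)=[CH:7]/c1ccccc1` and `[CH:8]1=[CH:4]C1`, and the product is `C[N:6]1[CH2:9][C@@H:8]2C[C@@H:4]2[C@H:7]1c1ccccc1`. To fix the names, partner A is `[CH2-:9]/[N+:6](C)=[CH:7]/c1ccccc1`, which bears N6, C7 and C9, and partner B is `[CH:8]1=[CH:4]C1`, which bears C4 and C8. In the drawing N6 carries a methyl group and a formal positive charge. C9 is a plain methylene end with the formal negative charge, and C7 carries the phenyl ring. C4 and C8 are the two ends of the double bond in the three-membered ring. C7-C4 forms and C9-C8 forms, so a new five-membered ring containing nitrogen closes onto the small ring, which stays intact in the product.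

The forecaster reasoned that the small ring would give up some of its ring tension on bending at C4 and C8. It also thought that the ylide would be a strong nucleophile. The electronic part of the barrier was therefore expected to be small. The forecaster argued that the free-energy barrier should then come chiefly from the entropy lost on joining two molecules into one. On the geometry, the forecaster reasoned that the phenyl group on C7 would spread out charge and take up space, so that the bond at C7 should trail. The open methylene end C9 was expected to be the quicker terminus, so that C9-C8 should be the shorter of the two new contacts. Both contacts were expected to remain long. The forecaster argued that a reaction so easy and so strongly energy-releasing should have its saddle point close to the starting materials.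

Now to the optimised saddle point, an exo arrangement in which the reacting atoms make a ring of five. At the phenyl-bearing end it has a C7-C4 distance of 2.65 Å at the transition state. On that contact, the forecast of 2.40 Å for C7-C4 is 0.25 Å shorter than the calculated value. At the methylene end the geometry shows a C9-C8 distance of 2.66 Å. The forecast of 2.22 Å for C9-C8 is 0.44 Å shorter than the calculated value. Setting the two contacts side by side, C7-C4 at the transition state, 2.65 Å, and C9-C8, 2.66 Å, are about the same. In the finished product the same two bonds show a C7-C4 distance of 1.55 Å at the product end of the path and a C9-C8 distance of 1.54 Å.

How far has the bonding come at this point? A word on the yardstick: the bond orders are of Wiberg's kind, in the IAO basis and the charges are IAO charges, at B3LYP-D3(BJ)/def2-SVP. By that yardstick, C7-C4 stands at 7% of its change in bond order at the transition state, and C9-C8 stands at 8% of its change in bond order. The double bond of partner B keeps a bond order of 1.77 for C4-C8. Where the saddle point lies along the path: the blind forecast that the transition state would be early holds: the transition state is early.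

That leaves the energies, and for these what follows is free energy (low modes after Grimme, 1 atm) at ωB97M-V/def2-TZVP on geometries from B3LYP-D3(BJ)/def2-SVP in the gas phase wherever nothing else is named, with each barrier counted from the separated molecules. Pulling the saddle point apart into its two bent fragments, the 1.9 kcal/mol of electronic energy to distort partner A, the 1.5 kcal/mol of electronic energy to distort partner B and the electronic interaction energy of -10.2 kcal/mol between them add up to the barrier of -6.8 kcal/mol in electronic energy above the separated molecules at B3LYP-D3(BJ)/def2-SVP in the gas phase. The overall change from starting materials to product is a reaction energy in free energy (low modes after Grimme, 1 atm) between the separate, relaxed molecules of the two sides at ωB97M-V/def2-TZVP//B3LYP-D3(BJ)/def2-SVP in the gas phase that comes to -81.3 kcal/mol. For the height of the climb the calculation finds a barrier of 7.9 kcal/mol in free energy (low modes after Grimme, 1 atm) above the separated molecules at ωB97M-V/def2-TZVP//B3LYP-D3(BJ)/def2-SVP in the gas phase. Against this number, the blind forecast of 16.0 kcal/mol for the barrier in free energy (low modes after Grimme, 1 atm) above the separated molecules at ωB97M-V/def2-TZVP//B3LYP-D3(BJ)/def2-SVP in the gas phase lies 8.1 kcal/mol over the calculated value.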